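`CO[C:4]1=[C:8](OC)[CH2:6][S:7](=O)(=O)[CH2:1]1>>CO[C:4]([C:8](OC)=[CH2:6])=[CH2:1].O=[S:7]=O`

`CO[C:4]1=[C:8](OC(C)C)[CH2:6][S:7](=O)(=O)[CH2:1]1>>CO[C:4]([C:8](OC(C)C)=[CH2:6])=[CH2:1].O=[S:7]=O`

One class holds both reactions shown: taken from left to right as drawn, either one is a cheletropic loss of sulfur dioxide from a 3-sulfolene to a diene.

The two reactions differ in one place: C8 carries a methoxy group in the methoxy member and an isopropoxy group in the isopropoxy member. On the left-hand side of each reaction stands a single molecule, a five-membered ring of four carbon atoms and one sulfur atom, and the sulfur atom bears two oxygen atoms. Within this ring, S7 is bonded to the methylene carbons C1 and C6, and a double bond joins C4 and C8. On the right-hand side stand two molecules: sulfur dioxide, which contains S7, and an open-chain diene with the carbon sequence C1, C4, C8, C6. The bonds C6-S7 and C1-S7 break. C6-C8 rises to a double bond, and so does C4-C1. C8-C4 drops to a single bond. The changed group is attached to C8 through its oxygen atom on both sides of each reaction, so it stands on an atom whose bonds change. On the left-hand side C8 is a ring atom next to C6, the carbon bonded to S7; on the right-hand side C8 is an inner atom of the diene, next to the chain end C6.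

What is compared throughout is the electronic reaction energy in the gas phase; a reaction energy is, for both members, the difference between the separate, relaxed molecules of the two sides, left-hand side subtracted from right-hand side; the same structures, those optimised at B3LYP-D3(BJ)/def2-SVP, are used at both levels; two reaction energies within 1.0 kcal/mol of each other are too close to call; otherwise the more negative one is named as the lower. At M06-2X/def2-TZVP the reaction energy of the methoxy member is 7.8 kcal/mol and that of the isopropoxy member 10.2 kcal/mol; the two differ by 2.4 kcal/mol, with the methoxy member the lower. For the reaction energy at ωB97M-V/def2-TZVP the calculation returns 8.8 kcal/mol for the methoxy member and 11.2 kcal/mol for the isopropoxy member: a difference of 2.4 kcal/mol, and the methoxy member lies lower. Subtracting the methoxy member's reaction energy from the isopropoxy member's gives the energy of a formal exchange: the isopropoxy member's reaction forwards, the methoxy member's backwards. The step from M06-2X/def2-TZVP to ωB97M-V/def2-TZVP changes the reaction energy of the methoxy member by +1.0 kcal/mol and that of the isopropoxy member by +1.0 kcal/mol; the difference is +2.4 kcal/mol both times: unchanged to the tenth. From 293 reactions of this class 397 pairs were formed and counted: signs aside, the median is 0.9 kcal/mol for a reaction energy's shift and 0.2 kcal/mol for a difference's change, and 0.5 kcal/mol bounds the change in eight pairs out of ten; ranking is possible at M06-2X/def2-TZVP for 300 pairs: at ωB97M-V/def2-TZVP the ranking comes out the same in 285, opposite in none, too close to call in 15; this pair is part of that count. If the pair is a new one of this class, estimate the difference at ωB97M-V/def2-TZVP by the one at M06-2X/def2-TZVP; eight times out of ten the two lie within 0.5 kcal/mol; in 285 of the 300 ranked pairs the lower member stays the same; one reaction energy alone shifts by 0.9 kcal/mol in the median, at least double the 0.2 kcal/mol of a difference; the accuracy of either level is not what these counts test. The rule holds exactly here: the difference is the same to the tenth at both settings; the methoxy member stays the lower member, at M06-2X/def2-TZVP and at ωB97M-V/def2-TZVP.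

How often such an estimate holds was counted on some computed cases of the class; for further cases it may hold less often.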